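Looking at this as I would at a new scheme, I start with what hangs on each reacting atom. In `COC(=O)[N-:9][N+:5](C)=[CH2:6]`, N9 bears the negative charge and a methoxycarbonyl group, N5 bears the positive charge and a methyl group, and C6 is a bare methylene end, double-bonded to N5. N5 and N9 are already bonded to each other. In `C/[CH:2]=[CH:7]\[N+](=O)[O-]`, C2 carries a methyl group and C7 carries the nitro group.

The drawn product is `COC(=O)[N:9]1[N:5](C)[CH2:6][C@@H:2](C)[C@H:7]1[N+](=O)[O-]`. Two bonds form: C6-C2 joins the methylene end to the carbon with the methyl group, and N9-C7 joins the nitrogen with the methoxycarbonyl group to the carbon with the nitro group. C6-N5 drops to a single bond, and so does C2-C7. The product as drawn is a five-membered ring with the two nitrogens side by side, and C2 and C7 are stereocentres in it. The step drawn here, read from left to right, is a 1,3-dipolar cycloaddition of an azomethine imine to an alkene.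

The saddle point and the minima on both sides were optimised at B3LYP-D3(BJ)/def2-SVP in gas phase, and every other level here is a single point on those geometries. How high is the barrier for this pair, what energy separates the two sides, and how far do those numbers differ from level to level?

For the energies, unless something else is named, barriers are counted from the separated molecules and given in electronic energy, in the gas phase, at B3LYP-D3(BJ)/def2-SVP. The transition state computed for this step is the exo one. For this pair the calculation finds a 1.0 kcal/mol barrier in electronic energy above the separated molecules at B3LYP-D3(BJ)/def2-SVP in the gas phase. From the two partners to the ring, the step has a reaction energy that comes to -49.7 kcal/mol in electronic energy between the separate, relaxed molecules of the two sides at B3LYP-D3(BJ)/def2-SVP in the gas phase.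

What happens once the pair has come close? On the way in sits a complex of the two partners, and the step shows an 11.0 kcal/mol barrier in electronic energy above the complex of the two partners at B3LYP-D3(BJ)/def2-SVP in the gas phase. Counted from the complex of the two partners the barrier in electronic energy at B3LYP-D3(BJ)/def2-SVP in the gas phase is 10.0 kcal/mol higher than counted from the separated molecules. One caution: in a basis of this size each partner borrows the other's basis functions once the two are close, which lowers the complex and the transition state by a few kcal/mol against the separated molecules (basis-set superposition).

Now the other levels, one at a time. What does each single point give, and how far does it stand from the geometry's own level?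

The first single point brings a 3.2 kcal/mol barrier in electronic energy above the separated molecules at M06-2X/6-31G(d)//B3LYP-D3(BJ)/def2-SVP in the gas phase. For the whole step it has a reaction energy that comes to -55.8 kcal/mol in electronic energy between the separate, relaxed molecules of the two sides at M06-2X/6-31G(d)//B3LYP-D3(BJ)/def2-SVP in the gas phase. Going from B3LYP-D3(BJ)/def2-SVP to M06-2X/6-31G(d)//B3LYP-D3(BJ)/def2-SVP, in electronic energy in the gas phase, raises the barrier, counted from the separated molecules, by 2.2 kcal/mol.

The second single point brings a 7.3 kcal/mol barrier in electronic energy above the separated molecules at ωB97X-D/6-311+G(d,p)//B3LYP-D3(BJ)/def2-SVP in the gas phase. For the whole step it has a reaction energy that comes to -52.9 kcal/mol in electronic energy between the separate, relaxed molecules of the two sides at ωB97X-D/6-311+G(d,p)//B3LYP-D3(BJ)/def2-SVP in the gas phase. Going from B3LYP-D3(BJ)/def2-SVP to ωB97X-D/6-311+G(d,p)//B3LYP-D3(BJ)/def2-SVP, in electronic energy in the gas phase, raises the barrier, counted from the separated molecules, by 6.3 kcal/mol.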